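What does it cost the phthalimide oxyl to take a hydrogen off this substrate? The step as drawn is `C1CCCON([CH2:3]1)C(=O)c1c(nc(s1)-c1cccc(c1)F)O.C1(=O)[N:2]([O:4])C(c2ccccc21)=O>>c1(cccc(F)c1)-c1nc(O)c(C(N2[CH:3]CCCCO2)=O)s1.O=C1[N:2](C(=O)c2ccccc12)[OH:4]`.

Take the substrate. It carries a seven-membered ring that holds a nitrogen and an oxygen bonded to each other. That nitrogen also bears a carbonyl group, and the carbonyl is joined to a five-membered ring with sulfur and nitrogen in it. This second ring carries a hydroxyl group and a fluorophenyl group. C3 is the ring carbon bonded to the nitrogen of the seven-membered ring, and it bears H3. The phthalimide oxyl has a five-membered ring fused to a benzene ring, with two carbonyl groups flanking its nitrogen. That nitrogen is N2, and O4 is bonded to it.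

Across the arrow, C3-H3 breaks and H3-O4 forms. As drawn, the step is a hydrogen atom transfer to the phthalimide N-oxyl radical.

How long are those two bonds at the saddle point? The optimised structure shows H3-O4 of length 1.24 Å and C3-H3 at 1.31 Å at the saddle. For comparison, the calculation shows C3-H3 of length 1.09 Å at the path's reactant end and H3-O4 at 0.98 Å at the path's product end.

N2-O4 is the bond right beside the oxygen that takes up H3, and it is drawn as a single bond on both sides of the arrow. Does its length change all the same? The computed structures have N2-O4 at 1.25 Å in the path's first minimum, N2-O4 at 1.32 Å at the transition state and N2-O4 at 1.36 Å at the end of the path.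

Now the cost. For the energies, barriers count from the partners' complex, as gas-phase electronic energy. Both energies and geometries are those of a neural network potential, OrbMol v2. The potential was fitted to ωB97M-V/def2-TZVPD. Electronic energies were corrected by a small network trained on related steps at the potential's target DFT level. The step needs a 23.0 kcal/mol barrier. And where does the step come out? It carries a 10.6 kcal/mol reaction energy, between the two end minima, with the products still together as one complex. Only one starting conformer and arrangement of the partners was followed. Electronic energies hold no zero-point energy, while a hydrogen moves in this step.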